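In the sulfoxide `C[S@:4](=[O:1])[C:5](C)([CH3:10])[CH2:8]C1CCC1`, sulfur S4 carries a methyl group and the oxygen O1, and it is bonded to C5. C5 bears no hydrogen: it holds S4, two methyl groups and a methylene group, and that methylene group carries a cyclobutyl ring. The hydrogens nearest to C5 therefore sit on its carbon neighbours. One of the two methyl groups is labelled C10, and H10 is a hydrogen on it. The methylene carbon is labelled C8, and H8 is a hydrogen on it.

The methyl hydrogen path is drawn as `C[S@:4](=[O:1])[C:5](C)(CC1CCC1)[CH3:10]>>C[S:4][OH:1].C[C:5](CC1CCC1)=[CH2:10]`. H10-O1 forms, H10-C10 breaks and C5-S4 breaks, while C10-C5 rises to a double bond and S4-O1 drops to a single bond. The products are the sulfenic acid `CSO` and the alkene `C=C(C)CC1CCC1`, whose double bond ends in a terminal methylene group. The methylene hydrogen path is drawn as `C[S@:4](=[O:1])[C:5](C)(C)[CH2:8]C1CCC1>>C[S:4][OH:1].C[C:5](C)=[CH:8]C1CCC1`. Here H8-O1 forms, H8-C8 breaks and C5-S4 breaks, while C8-C5 rises to a double bond and S4-O1 drops to a single bond. The alkene is now `C[C:5](C)=[CH:8]C1CCC1`, where C8 keeps one hydrogen and the cyclobutyl ring. Both paths break C5-S4 and pass a hydrogen to O1, so the fork lies in the carbon that gives up that hydrogen.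

From these structures the forecaster reasoned that H8-C8, on a secondary carbon, would be weaker than H10-C10 on a primary carbon. The trisubstituted alkene taking shape on the methylene hydrogen path should be better stabilised by its alkyl groups than the terminal alkene of the other path. Against this, the cyclobutyl ring on C8 would have to eclipse a methyl group on C5. A freely turning methyl group at C10 should escape such eclipsing. The forecaster judged that this penalty would trim the electronic advantage and would leave it in place. The forecaster expected that the methylene hydrogen path would have the lower barrier.

What follows is electronic energy at ωB97M-V/def2-TZVP on geometries from B3LYP-D3(BJ)/def2-SVP in the gas phase, with each barrier counted from the reactant at its lowest located minimum, wherever nothing else is named. The blind forecast that the methylene hydrogen path would have the lower barrier does not hold: the barrier in electronic energy above the reactant at its lowest located minimum at ωB97M-V/def2-TZVP//B3LYP-D3(BJ)/def2-SVP in the gas phase on the methylene hydrogen path, 34.7 kcal/mol, and that on the methyl hydrogen path, 34.7 kcal/mol, are about the same.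

The two saddle points deserve a closer look. By bond order is meant the Wiberg bond order in the IAO basis, by charge the IAO charge, at B3LYP-D3(BJ)/def2-SVP. The transition state is central in both paths. For the hydrogen passing from C10 to O1, H10-C10 and H10-O1 are about equally far along at the transition state of the methyl hydrogen path. The corresponding transfer from C8 to O1 reads alike in its own terms: at the transition state of the methylene hydrogen path, H8-C8 and H8-O1 are about equally far along.

Turning to the two barriers themselves, the barrier in electronic energy above the reactant at its lowest located minimum at ωB97M-V/def2-TZVP//B3LYP-D3(BJ)/def2-SVP in the gas phase of the methyl hydrogen path and that of the methylene hydrogen path lie 0.0 kcal/mol apart, which counts as about the same. The methylene hydrogen path and the methyl hydrogen path lie too close to name a winner.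

Across the two saddle points as a whole, the two paths are about the same in the mean share of their change in bond order that the three forming and breaking bonds have made, the charge on C5, the charge on S4, the charge on O1 and the synchronicity, all at the transition state. The atoms that differ between the paths are the hydrogen in transit and the carbon it leaves. The methyl hydrogen path shows 0.23 e on H10 at the transition state of the methyl hydrogen path and -0.43 e on C10. The methylene hydrogen path shows 0.23 e on H8 at the transition state of the methylene hydrogen path and -0.28 e on C8.

Both paths end in the sulfenic acid and an alkene. For these two ends, the reaction energy in electronic energy between the separate, relaxed molecules of the two sides at ωB97M-V/def2-TZVP//B3LYP-D3(BJ)/def2-SVP in the gas phase on the methylene hydrogen path, 17.4 kcal/mol, and that on the methyl hydrogen path, 18.4 kcal/mol, are about the same. A second pair of barriers remains: the barrier in electronic energy above the reactant at its lowest located minimum at B3LYP-D3(BJ)/def2-SVP in the gas phase on the methylene hydrogen path, 22.6 kcal/mol, and that on the methyl hydrogen path, 23.0 kcal/mol, are about the same.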